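The starting material is a cyclopropene that carries a hydroxyl group on one alkene carbon and, on its saturated ring carbon, an isopropyl group and a hydrogen. The labelled reaction is `C[CH:6](C)[CH:5]1[CH:3]=[C:8]1O>>O[C:8]1=[C:5]=[CH:3]1.C[CH2:6]C`. The products as drawn are propane and a three-membered ring with two cumulated double bonds that keeps the hydroxyl group. C6-H5 forms, while H5-C5 and C6-C5 break. In the calculation the product end of the path is one complex in which the product molecules lie side by side.

In the order reactant end of the path, transition state, product end, the bonds that change, besides C5-C8, which goes from single to double as drawn, have these Wiberg orders (IAO basis, at B3LYP-D3(BJ)/def2-SVP): C6-H5 0.00, 0.11, 0.94; H5-C5 0.93, 0.82, 0.01; C6-C5 0.98, 0.55, 0.01; C3-C5 0.93, 1.06, 1.37; C8-C3 1.80, 1.54, 1.46. C6-C5 is the bond that ties the isopropyl group to the saturated ring carbon, and C6-H5 is the new bond of propane; among the bonds that form or break the one furthest along at the transition state is C6-C5, which breaks, at 45% of its change in bond order; the one least far along is C6-H5, which forms, at 11%.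

Atom by atom, the IAO charge, at B3LYP-D3(BJ)/def2-SVP, in e at the reactant end of the path, the transition state, the product end: H5 0.09, 0.21, 0.13; C5 -0.12, -0.24, -0.29; C6 -0.09, -0.22, -0.22; C8 0.20, 0.26, 0.26; C3 -0.25, -0.19, -0.11. C6 is the central carbon of the isopropyl group and C5 is the ring carbon it leaves; the two largest shifts toward negative charge among the named atoms on the way to the transition state are C6's and C5's: 0.13 e and 0.12 e. H5 is the hydrogen that sits on the saturated ring carbon in the starting material and on the middle carbon of propane in the product, and on the way to the transition state H5 has become more positive by 0.12 e: the largest such shift among the named atoms. Taken together, the named atoms bear more charge, whatever its sign, at the transition state than at either end of the path. Added up over the changing bonds that end at one atom and have values given above, the Wiberg orders at the reactant end of the path, at the transition state and at the product end come to: C6 (C6-H5 and C6-C5): 0.98, 0.66, 0.95, lowest at the transition state; C5 (H5-C5, C6-C5 and C3-C5): 2.84, 2.43, 1.39, at the transition state neither lowest nor highest by as much as 0.10; H5 (C6-H5 and H5-C5): 0.93, 0.93, 0.95, the same within 0.10 at all three.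

For the loss of propane from the hydroxyl-bearing ring the calculation gives a barrier in electronic energy above the minimum at the reactant end of the path at ωB97M-V/def2-TZVP//B3LYP-D3(BJ)/def2-SVP in the gas phase that comes to 82.1 kcal/mol.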